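`O=[CH2:1].O=[C:3]=[N:6]O`

Two bonds have to be made, N6-C1 and C3-H1, and one has to be given up, C1-H1. The starting molecules are `O=[CH2:1]` and `O=[C:3]=[N:6]O`; the product is `O=[CH:3][N:6](O)[CH:1]=O`. Read from the drawings, H1 leaves the aldehyde carbon C1 and ends on C3, while N6 takes the place that H1 held on C1. At the saddle point the reacting atoms C1, H1, C3 and N6 form a ring of four atoms.

What has to be known before any height is quoted? From where the climb is counted, in what kind of energy, and where the geometries come from. On that, barriers are counted from the separated molecules; unless something else is named they are given in electronic energy, in the gas phase, at B3LYP-D3(BJ)/def2-SVP. The other two levels are single points on those same optimised structures.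

How high is the saddle point, then, at the level that found it? The search itself yields a 30.5 kcal/mol barrier in electronic energy above the separated molecules at B3LYP-D3(BJ)/def2-SVP in the gas phase.

A sceptic asks next what becomes of that number when the energy is evaluated again. With the second level in place of the geometry's own, the calculation gives a 38.2 kcal/mol barrier in electronic energy above the separated molecules at M06-2X/def2-TZVP//B3LYP-D3(BJ)/def2-SVP in the gas phase. The third level returns a 37.1 kcal/mol barrier in electronic energy above the separated molecules at ωB97M-V/def2-TZVP//B3LYP-D3(BJ)/def2-SVP in the gas phase.

What remains to be asked is how large each displacement is against the geometry's own level, taken in the same order. For the second level, going from B3LYP-D3(BJ)/def2-SVP to M06-2X/def2-TZVP//B3LYP-D3(BJ)/def2-SVP, in electronic energy in the gas phase, raises the barrier, counted from the separated molecules, by 7.7 kcal/mol. For the third, going from B3LYP-D3(BJ)/def2-SVP to ωB97M-V/def2-TZVP//B3LYP-D3(BJ)/def2-SVP, in electronic energy in the gas phase, raises the barrier, counted from the separated molecules, by 6.6 kcal/mol.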